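`C=C[C:3]#[N+:6][O-:8].CO[C:5]#[CH:9]>>C=C[c:3]1[n:6][o:8][cH:9][c:5]1OC`

`CC(C)[C:3]#[N+:6][O-:8].CO[C:5]#[CH:9]>>CO[c:5]1[c:3](C(C)C)[n:6][o:8][cH:9]1`

Each of the two reactions drawn here, read from left to right, is a 1,3-dipolar cycloaddition of a nitrile oxide to an alkyne.

Same in both: the alkyne partner and every atom that gets a new bond. The alkyne `[CH:9]#[C:5]OC` has a methoxy group on C5 and a hydrogen on C9. In the nitrile oxide, C3 is triple-bonded to N6, N6 carries the formal plus charge and O8 the formal minus charge. Two bonds form, C3-C5 and O8-C9, in both members. No pair of bonded atoms comes apart: C3-N6 and C5-C9 both end up as bonds of the new ring. That ring has five atoms, C3, N6, O8, C9 and C5, and it is an isoxazole, with no formal charges left. The methoxy group stays on C5 and the hydrogen on C9.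

The one thing changed is the group on C3. The vinyl member has a vinyl group there, two carbons with their own carbon-carbon double bond, which stays as drawn. The isopropyl member has an isopropyl group, attached through its central carbon, which bears two methyl groups. Either way the group sits directly on C3, an atom of the new bond C3-C5, and one atom along from N6. In each product it stays on C3.

No structure is optimised anew for the other kind of energy: geometries and harmonic frequencies are those of B3LYP-D3(BJ)/def2-SVP; at 1.0 kcal/mol or less a gap counts as too close to call; either member's barrier starts from the separated molecules; the level and the medium stay the same throughout: B3LYP-D3(BJ)/def2-SVP, in the gas phase; a zero-point-corrected energy holds the electronic energy and the zero-point energy of the harmonic vibrations.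

The vinyl member's barrier stands at 11.3 kcal/mol and the isopropyl member's at 9.8 kcal/mol in electronic energy: the two lie 1.5 kcal/mol apart, and the isopropyl member has the lower barrier.

For the vinyl member the barrier in the zero-point-corrected energy is 11.9 kcal/mol, for the isopropyl member it is 10.4 kcal/mol; the isopropyl member's is the lower by 1.5 kcal/mol.

The barriers move by +0.6 kcal/mol for the vinyl member and by +0.6 kcal/mol for the isopropyl member between electronic energy and the zero-point-corrected energy: taken as the isopropyl member's barrier less the vinyl member's, the gap is -1.5 kcal/mol before the change and after, no move to the tenth.

For the 101 pairs counted in this class, which 82 reactions make up, 0.6 kcal/mol is the median size of a barrier's move and 0.2 kcal/mol that of a gap's; eight of ten gaps move by 0.4 kcal/mol or less; of the 51 pairs whose gap is called in electronic energy, the order is kept in the zero-point-corrected energy by 49, turned round by none and too close to call for 2; this pair is among those counted.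

Should a further pair of this class come up, the gap in electronic energy stands for the gap in the zero-point-corrected energy, give or take 0.4 kcal/mol in eight cases of ten; against a gap's 0.2 kcal/mol, a barrier's own median move is 0.6 kcal/mol: twice as much or more; how true the harmonic treatment is lies outside these numbers.

Worked on this pair: a move of 0.0 kcal/mol, within the 0.4 kcal/mol that eight of ten keep; the isopropyl member has the lower barrier in electronic energy and in the zero-point-corrected energy alike: the order holds.

How often such an estimate holds was counted on some computed cases of the class; for further cases it may hold less often.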